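Let me lay out what all four paths share. The same two molecules start every one of them: the diene `COC/[CH:4]=[CH:9]/[CH:7]=[CH2:3]` and the aldehyde `CCC[CH:5]=[O:1]`. The diene has its ends at C3 and C4. C3 is a methylene end. C4 carries the methoxymethyl group. The aldehyde brings C5, with its propyl group, and O1. Each diene end takes one aldehyde atom, and the reacting atoms form a ring of six atoms at the transition state. C9-C7 rises to a double bond. C4-C9 and C7-C3 drop to single bonds. C5-O1 drops to a single bond. I write those changes down once and move on.

Now the fork. I see two ways to pair the atoms. In the ortho pairing, C4-C5 forms and C3-O1 forms. The exo ortho path, as drawn: `COC/[CH:4]=[CH:9]/[CH:7]=[CH2:3].CCC[CH:5]=[O:1]>>CCC[C@@H:5]1[C@@H:4](COC)[CH:9]=[CH:7][CH2:3][O:1]1`. In the meta pairing, C3-C5 forms and C4-O1 forms. The endo meta path, as drawn: `COC/[CH:4]=[CH:9]/[CH:7]=[CH2:3].CCC[CH:5]=[O:1]>>CCC[C@@H:5]1[CH2:3][CH:7]=[CH:9][C@H:4](COC)[O:1]1`. Each pairing then splits by name, endo or exo, with the propyl group as the reference. That gives four products. Exo ortho ends at `CCC[C@H]1OCC=C[C@@H]1COC`, and endo ortho at `CCC[C@@H]1OCC=C[C@@H]1COC`. Endo meta ends at `CCC[C@@H]1CC=C[C@H](COC)O1`, and exo meta at `CCC[C@@H]1CC=C[C@@H](COC)O1`.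

Three questions are open. Which pairing comes to the lower barrier? Does endo or exo make a difference within a pairing? How far have the two new bonds come at each transition state?

I take the paths one at a time, and I fix my scale for bond progress now: the bond orders are of Wiberg's kind, in the IAO basis, at B3LYP-D3(BJ)/def2-SVP.

I begin with the ortho pairing and the exo name. The optimised structure has lengths of 2.13 Å for C4-C5 and 1.95 Å for C3-O1 at the transition state of the exo ortho path. On average the two forming bonds stand at 43% of their change in bond order. Do the two new bonds keep pace here? At the transition state of the exo ortho path, C4-C5 and C3-O1 are about equally far along.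

I turn to endo ortho. This saddle point has lengths of 2.06 Å for C4-C5 and 1.99 Å for C3-O1 at the transition state of the endo ortho path. On average the two forming bonds stand at 43% of their change in bond order.

Now the partners swap, and C3-C5 and C4-O1 are the new bonds. Endo meta comes next. The geometry shows lengths of 2.01 Å for C3-C5 and 2.08 Å for C4-O1 at the transition state of the endo meta path. On average the two forming bonds stand at 42% of their change in bond order. Which of the two new bonds has come further? C3-C5 is further along than C4-O1 at the transition state of the endo meta path.

Exo meta remains. Its structure has lengths of 2.03 Å for C3-C5 and 2.09 Å for C4-O1 at the transition state of the exo meta path. On average the two forming bonds stand at 40% of their change in bond order.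

I have all four geometries. Now the energies. Energies are given in electronic energy at ωB97M-V/def2-TZVP//B3LYP-D3(BJ)/def2-SVP in the gas phase and a barrier is counted from the separated molecules, unless something else is named. Across the four paths, in rising order of the barrier in electronic energy above the separated molecules at ωB97M-V/def2-TZVP//B3LYP-D3(BJ)/def2-SVP in the gas phase: the endo meta path, 22.7 kcal/mol, and the exo meta path, 23.6 kcal/mol, about the same; the endo ortho path, 26.5 kcal/mol; the exo ortho path, 28.8 kcal/mol.

What about the two meta paths, endo against exo? The barrier in electronic energy above the separated molecules at ωB97M-V/def2-TZVP//B3LYP-D3(BJ)/def2-SVP in the gas phase of the exo meta path and that of the endo meta path lie 0.9 kcal/mol apart, which counts as about the same. And between those two? The endo meta path and the exo meta path lie too close to name a winner.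

How do the two endo paths compare across the pairings? The barrier in electronic energy above the separated molecules at ωB97M-V/def2-TZVP//B3LYP-D3(BJ)/def2-SVP in the gas phase of the endo ortho path lies 3.8 kcal/mol above that of the endo meta path. And exo ortho against endo meta? The barrier in electronic energy above the separated molecules at ωB97M-V/def2-TZVP//B3LYP-D3(BJ)/def2-SVP in the gas phase of the endo meta path lies 6.1 kcal/mol below that of the exo ortho path.

Now the transition states themselves. Where do they stand along their paths? The transition state is central in all four paths. How evenly do the two new bonds advance on each path? In rising order of the synchronicity at the transition state: the endo meta path, 0.81, and the exo meta path, 0.81, about the same; the endo ortho path, 0.90; the exo ortho path, 0.97.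

That leaves the products. Each one is a six-membered ring with O1 in it and a double bond between C9 and C7. Where do the four of them lie? In rising order of the reaction energy in electronic energy between the separate, relaxed molecules of the two sides at ωB97M-V/def2-TZVP//B3LYP-D3(BJ)/def2-SVP in the gas phase: the endo meta path, -28.7 kcal/mol; the exo meta path, -27.6 kcal/mol; the endo ortho path, -26.4 kcal/mol, and the exo ortho path, -26.2 kcal/mol, about the same.

Does the reaction energy go along with the barrier here?

Among the four paths, in every pair that differs in both, the lower barrier in electronic energy above the separated molecules at ωB97M-V/def2-TZVP//B3LYP-D3(BJ)/def2-SVP in the gas phase goes with the lower reaction energy between the separate, relaxed molecules of the two sides; in one further pair the barrier differs though the reaction energy does not.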